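Look first at the groups on the reacting atoms in this drawing: `CC(C)(C)[C:6]#[CH:9].C[S:1][OH:8]>>CC(C)(C)/[CH:6]=[CH:9]/[S@:1](C)=[O:8]`. As drawn, from left to right, this step is a syn addition of a sulfenic acid to an alkyne over five centres, giving the vinyl sulfoxide. What do you have on the left? The alkyne `[CH:9]#[C:6]C(C)(C)C` has a triple bond between C6 and C9; C9 at the end of the chain carries one hydrogen, and C6 carries a tert-butyl group, a carbon with three methyl groups on it. The sulfenic acid `C[S:1][OH:8]` has S1 bonded to a methyl group and to O8, and O8 bonded to H8. And on the right? You have one molecule, the vinyl sulfoxide `C[S@:1](=[O:8])/[CH:9]=[CH:6]/C(C)(C)C`. Which bonds are new there? C6-H8 forms, and C9-S1 forms. Which bond is gone? O8-H8 breaks. C6-C9 is drawn as a double bond on the right, and the sulfur-oxygen bond is drawn double there as well. Now C6 carries the former H8 and the tert-butyl group, while C9 carries its hydrogen and S1.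

Electronic energies in the gas phase are used throughout; by reaction energy is meant the difference between the separate, relaxed molecules of the two sides; both levels are run on one set of geometries, from B3LYP-D3(BJ)/def2-SVP. At B3LYP-D3(BJ)/def2-SVP this step's reaction energy is -25.9 kcal/mol; at B3LYP-D3(BJ)/def2-TZVP it is -32.1 kcal/mol; the shift is -6.2 kcal/mol. Over 289 counted steps of this class, the same change of level shifts the reaction energy by -5.9 kcal/mol in the median, by -6.6 kcal/mol to -4.5 kcal/mol in eight of ten; this step, one of those counted, lies inside that span. As to a further step of the class, take 5.9 kcal/mol off the value at B3LYP-D3(BJ)/def2-SVP, and the result estimates its reaction energy at B3LYP-D3(BJ)/def2-TZVP, with a margin of 1.4 kcal/mol, as far as that span reaches from the median; the margin tells how well the one level can stand in for the other in this class, not how accurate either is. For this step the rule yields -25.9 kcal/mol less 5.9 kcal/mol, that is -31.8 kcal/mol; the calculation at B3LYP-D3(BJ)/def2-TZVP has -32.1 kcal/mol; the difference, 0.3 kcal/mol, is inside the margin.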